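Notes to self on one cycloaddition, starting from the drawings. The diazo compound `CC[C:3](C)=[N+:9]=[N-:1]` has C3 carrying an ethyl and a methyl group; C3 is double-bonded to N9, which bears the formal positive charge, and the terminal N1 bears the negative one. The alkyne `Cl[C:4]#[CH:2]` has chlorine on C4 and a hydrogen on C2. The product is `CC[C@:3]1(C)[N:9]=[N:1][CH:2]=[C:4]1Cl`, a five-membered ring as drawn.

Reading the two sides against each other: two new bonds appear. C3-C4 forms, so the carbon with the two alkyl groups ends up joined to the carbon with the chlorine. N1-C2 forms, joining the terminal nitrogen to the carbon that keeps its hydrogen. C3-N9 drops to a single bond, and C3 turns into a stereocentre with four different neighbours. The triple bond C4-C2 is drawn as a double bond in the product. At the saddle point the reacting atoms C3, N9, N1, C2 and C4 form a ring of five atoms.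

All structures, meaning the saddle point and the minima on both sides, were optimised at B3LYP-D3(BJ)/def2-SVP in the gas phase; every other level below is a single point on those structures. Convention for these notes: unless something else is named, an energy here is an electronic energy at B3LYP-D3(BJ)/def2-SVP in the gas phase, and a barrier is counted from the separated molecules.

Questions to keep open. How high is the climb from the separated molecules to the saddle point? How does the energy of the ring product stand against that of the two reactants? And how does each number differ when another level is put on the same structures?

For the geometry's own level, the optimised structures yield a barrier in electronic energy above the separated molecules at B3LYP-D3(BJ)/def2-SVP in the gas phase that comes to 5.7 kcal/mol. The other side of the step comes with a reaction energy in electronic energy between the separate, relaxed molecules of the two sides at B3LYP-D3(BJ)/def2-SVP in the gas phase that comes to -64.0 kcal/mol.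

Next the level that keeps the same basis set. The single points give a barrier in electronic energy above the separated molecules at PBE0-D3(BJ)/def2-SVP//B3LYP-D3(BJ)/def2-SVP in the gas phase that comes to 5.4 kcal/mol. As for the shift, set against B3LYP-D3(BJ)/def2-SVP, PBE0-D3(BJ)/def2-SVP//B3LYP-D3(BJ)/def2-SVP moves the barrier, counted from the separated molecules, by 0.3 kcal/mol, which counts as about the same, both in electronic energy in the gas phase. The ring closure has a reaction energy in electronic energy between the separate, relaxed molecules of the two sides at PBE0-D3(BJ)/def2-SVP//B3LYP-D3(BJ)/def2-SVP in the gas phase that comes to -72.1 kcal/mol.

Then the two levels that share a third functional, one basis set after the other. Computed here is a barrier in electronic energy above the separated molecules at M06-2X/6-311+G(d,p)//B3LYP-D3(BJ)/def2-SVP in the gas phase that comes to 7.8 kcal/mol. Set against B3LYP-D3(BJ)/def2-SVP, M06-2X/6-311+G(d,p)//B3LYP-D3(BJ)/def2-SVP raises the barrier, counted from the separated molecules, by 2.1 kcal/mol, both in electronic energy in the gas phase. Alongside stands a reaction energy in electronic energy between the separate, relaxed molecules of the two sides at M06-2X/6-311+G(d,p)//B3LYP-D3(BJ)/def2-SVP in the gas phase that comes to -66.2 kcal/mol.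

For the remaining level, the product side first: a reaction energy in electronic energy between the separate, relaxed molecules of the two sides at M06-2X/def2-TZVP//B3LYP-D3(BJ)/def2-SVP in the gas phase that comes to -61.7 kcal/mol. The saddle point has a barrier in electronic energy above the separated molecules at M06-2X/def2-TZVP//B3LYP-D3(BJ)/def2-SVP in the gas phase that comes to 10.9 kcal/mol. Set against B3LYP-D3(BJ)/def2-SVP, M06-2X/def2-TZVP//B3LYP-D3(BJ)/def2-SVP raises the barrier, counted from the separated molecules, by 5.1 kcal/mol, both in electronic energy in the gas phase.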